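The forecaster thought at once of the ring size on seeing `C=C[C@@H](C)C(C)=O` set beside `C=C=CC` and `CC=O`. It reasoned that the migrating hydrogen and three carbon atoms would have to close a cramped cycle, where a roomier cyclic arrangement would be the comfortable one. The forecaster judged such a cycle orbitally awkward for a hydrogen transfer joined to a carbon-carbon cleavage. The barrier should then be very high, in the forecaster's view. The forecaster thought that the methyl groups could offer some stabilisation of the developing unsaturation, but it reasoned that they would not offset the cost of the cycle.

What has to happen can be read off the drawn structures. The labelled reaction is `C=[CH:4][C@@H:7](C)[C:3](C)=O>>C=[C:4]=[CH:7]C.C[CH:3]=O`. H4 sits on the vinylic carbon C4, and C4 is joined to C7, which carries a methyl group and the acetyl carbon C3. In the same step C4-H4 breaks, C7-C3 breaks and C3-H4 forms. C7-C4 rises to a double bond, and the vinyl group becomes a cumulated diene while C3 ends as the carbon of an aldehyde. The reacting atoms H4, C4, C7 and C3 form a ring of four atoms at the transition state.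

Where on the path would the saddle point lie? The forecaster reasoned that a strong carbon-carbon single bond and a vinylic bond to hydrogen would be given up for a cumulated pi bond and an aldehyde bond to hydrogen. It reasoned that the step should therefore cost energy overall, and that the transition state should look like the products.

What would that mean for the two breaking bonds? The forecaster expected C4-H4 to be stretched past its usual length but still holding, with the hydrogen already close to C3. It expected C7-C3 to be largely broken, with allene character already present at C4 and C7.

How high is the climb? For what follows, energies are given in electronic energy at ωB97M-V/def2-TZVP//B3LYP-D3(BJ)/def2-SVP in the gas phase, unless something else is named, and a barrier is counted from the minimum at the reactant end of the path. The calculation finds a barrier of 91.4 kcal/mol in electronic energy above the minimum at the reactant end of the path at ωB97M-V/def2-TZVP//B3LYP-D3(BJ)/def2-SVP in the gas phase. On that height, the blind forecast of 68.0 kcal/mol for the barrier in electronic energy above the minimum at the reactant end of the path at ωB97M-V/def2-TZVP//B3LYP-D3(BJ)/def2-SVP in the gas phase lies 23.4 kcal/mol under the calculated value.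

How long is the bond that lets the hydrogen go? The optimised reactant has C4-H4 measuring 1.10 Å at the reactant end of the path, and the saddle point shows C4-H4 measuring 1.52 Å at the transition state. The forecast of 1.45 Å for C4-H4 is 0.07 Å shorter than the calculated value and counts as a hit.

And the carbon-carbon bond? The starting structure has C7-C3 measuring 1.54 Å at the reactant end of the path, and at the top of the path the calculation gives C7-C3 measuring 1.92 Å at the transition state. For this distance, the forecast of 2.15 Å for C7-C3 is 0.23 Å longer than the calculated value.

How far has the bonding changed at that point? Here charges are IAO charges and bond orders are Wiberg bond orders in the IAO basis, at B3LYP-D3(BJ)/def2-SVP. By this count, C4-H4 has covered 72% of the way to its product bond order at the transition state, and C7-C3 has covered 48% of the way to its product bond order. C7-C3 is thus less broken than the forecaster expected, and on this measure it trails C4-H4 instead of leading it. For the new bond to hydrogen, C3-H4 has covered 61% of the way to its product bond order. Over all of them, the three forming and breaking bonds have made 60% of their change in bond order on average. As to the place of the saddle point on the path, the blind forecast that the transition state would be late holds: the transition state is late.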